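How far along its path does the saddle point of this step lie, and where does that stand among steps of its own kind?

Start at the reactant end of the path, where no bond has started to change, with the whole step as drawn: `[CH:5]#[N+:4][NH-:9].CO/[CH:8]=[CH:6]/C>>CO[C@@H:8]1[CH:5]=[N:4][NH:9][C@H:6]1C`. The step drawn here, read from left to right, is a 1,3-dipolar cycloaddition of a nitrile imine to an alkene.

Take the two molecules one at a time. The nitrile imine `[CH:5]#[N+:4][NH-:9]` is a chain of three heavy atoms: C5, N4 and N9. C5 is a carbon carrying one hydrogen, joined to N4 by a triple bond. N4 carries the formal positive charge and has nothing on it beyond its two neighbours. N9 carries the formal negative charge and one hydrogen. The two ends of the chain, C5 and N9, are the atoms that take up new bonds. Each bears a hydrogen and no other group, so this molecule brings no substituent to the reacting atoms.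

The alkene `CO/[CH:8]=[CH:6]/C` has its double bond between C8 and C6. C8 bears a methoxy group, attached through its oxygen, and one hydrogen. C6 bears a methyl group and one hydrogen. As drawn, the methoxy group and the methyl group stand on opposite sides of the double bond. Each alkene carbon thus carries one substituent, and the two substituents differ.

Now match the ends. Two bonds form: C5-C8 joins the carbon end of the nitrile imine to the methoxy-bearing carbon, and N9-C6 joins the nitrogen end to the methyl-bearing carbon. C8-C6 drops to a single bond. C5-N4 is drawn triple in the reactant and double in the product, and N4-N9 is drawn single on both sides. At the saddle point the reacting atoms form a ring of five atoms: C5, C8, C6, N9 and N4.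

The product is `CO[C@@H:8]1[CH:5]=[N:4][NH:9][C@H:6]1C`. Read round its ring from C8: C5, N4, N9, C6 and back to C8, a five-membered ring. C8 carries the methoxy group and C6 the methyl group, and both are stereocentres as drawn. C5 keeps its hydrogen and is double-bonded to N4, N9 keeps its hydrogen, and neither nitrogen carries a formal charge.

Where between these two ends does the saddle point lie?

Energies are electronic, at B3LYP-D3(BJ)/def2-SVP in the gas phase, counted from the complex of the two partners; how far a bond has come means the share made of its change in Wiberg bond order between the path's two ends. The step has a barrier of 15.2 kcal/mol and a reaction energy of -51.5 kcal/mol. The saddle point in numbers: C5-C8 2.22 Å (bond order 0.30) and N9-C6 2.43 Å (bond order 0.23). On the mean the two forming bonds have come 27% of their way at the saddle point; the 273 steps of its class computed alike show a median of 23%, eight of ten between 19% and 26%: this step lies at the upper edge of that span. Halved at the median of their reaction energies, -56.0 kcal/mol, these steps show a median of 22% at the saddle points of the more downhill half and of 25% in the other half: in this class the bonds have come less far at the saddle points of the more downhill steps; this step is of the less downhill half. Three classes computed alike, in the order of their median reaction energies, each with that median and with the median of how far the bonds have come at its saddle points: this step's own class, 273 steps: -56.0 kcal/mol, 23%; 66 steps of the kind a transfer of two hydrogens from formic acid to a carbonyl group, drawn as one step: -17.7 kcal/mol, 42%; 210 steps of the kind an electrocyclic ring opening of a cyclobutene: -9.5 kcal/mol, 45%.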